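I look at the drawn structures. The prop-1-enyl (cis) member is `C/C=C\[NH:1][O:2][CH3:6]`, and its product is `C/C=C\[N@@H+:1]([O-:2])[CH3:6]`. The vinyl member is `C=C[NH:1][O:2][CH3:6]`, giving `C=C[N@H+:1]([O-:2])[CH3:6]`. In both reactants N1 bears one hydrogen, the alkenyl group and O2. O2 bears the methyl carbon C6. I commit to the bookkeeping. C6-N1 forms. C6-O2 breaks. N1 and O2 are bonded on both sides, so the three reacting atoms make a ring of three at the saddle point. In the product N1 is drawn with a positive formal charge and O2 with a negative one.

Now the one change. It sits in the group on N1, at the outer carbon of the double bond. In one member that carbon bears two hydrogens. In the other it bears a methyl group, cis to N1. That carbon is two bonds from N1 and gains or gives up no bond itself.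

What would one expect from this alone? The forecaster reasoned that the extra methyl group should feed electron density through the double bond toward nitrogen. It reasoned that this should help nitrogen carry its growing positive charge, which should pull the barrier down a little. The forecaster argued that the cis placement should push the methyl group against the hydrogen and the arriving carbon on nitrogen, which should cost some energy. It thought that the two effects would oppose each other. The forecaster judged that both would be weak because the substituent is removed from the reacting atoms. No clear winner was expected.

I need energies now, and their convention: the level is B3LYP-D3/TZVP in the gas phase and the energies are given in electronic energy, unless something else is named; a barrier is counted from the reactant as the data set optimised it on its own. The energies are the RGD1 data set's own, at B3LYP-D3/TZVP; the set assigned each saddle point to its reaction with a trained classifier and reports no path followed from any of them at a DFT level; bond orders and charges are ours, at B3LYP-D3(BJ)/def2-SVP on the data set's geometries.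

I turn to the two barriers, where the calculation gives a difference: the barrier in electronic energy at B3LYP-D3/TZVP in the gas phase (above the reactant as the data set optimised it on its own) of the prop-1-enyl (cis) member lies 1.2 kcal/mol above that of the vinyl member. On which member comes out where: the blind forecast that the two barriers would come out about the same does not hold: the barrier in electronic energy at B3LYP-D3/TZVP in the gas phase (above the reactant as the data set optimised it on its own) for the vinyl member, 72.4 kcal/mol, is lower than that for the prop-1-enyl (cis) member, 73.6 kcal/mol. On the size of the gap: the blind forecast of 0.4 kcal/mol for the gap between the two barriers in electronic energy at B3LYP-D3/TZVP in the gas phase (above the reactant as the data set optimised it on its own) came out 0.8 kcal/mol too small.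

Next I look at the saddle points themselves. One note on the yardstick before I do: bond orders are Wiberg bond orders in the IAO basis, at B3LYP-D3(BJ)/def2-SVP on the data set's geometries. The change sits on the nitrogen side. I ask about C6-N1, then C6-O2, in each member. The calculation finds that the two members are about the same in the C6-N1 distance, the C6-O2 distance, the mean share of their change in bond order that the two forming and breaking bonds have made and the synchronicity, all at the transition state. On the position of the saddle point between the two sides, the transition state is central in both members.

What remains is the product side of the step. The calculation finds that the reaction energy in electronic energy at B3LYP-D3/TZVP in the gas phase (between the molecules of the two sides, each as the data set optimised it on its own) for the vinyl member, 18.3 kcal/mol, and that for the prop-1-enyl (cis) member, 18.7 kcal/mol, are about the same.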